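Student: Looking at `C[N+:4](=[CH2:6])[N-:7]C(=O)C(F)(F)F.CNC(=O)[CH:8]=[CH2:2]>>CNC(=O)[C@H:8]1[N:7](C(=O)C(F)(F)F)[N:4](C)[CH2:6][CH2:2]1`, how high is the barrier, and where along the path does the transition state sit?

Tutor: At first sight of these structures, the forecaster pictured a dipole of three atoms adding across a carbon-carbon double bond. Let us read the drawing together before we follow that thought any further. On the left, C6 is a methylene end, double-bonded to N4, and N4 bears a methyl group and a positive charge. N4 is joined to N7, which carries a negative charge and a trifluoroacetyl group. In the other molecule, C2 and C8 share a double bond, and C8 bears the methylcarbamoyl group. As drawn, from left to right, this step is a 1,3-dipolar cycloaddition of an azomethine imine to an alkene. Partner A is `[CH2:6]=[N+:4](C)[N-:7]C(=O)C(F)(F)F`, which bears N4, C6 and N7, and partner B is `[CH2:2]=[CH:8]C(=O)NC`, which bears C2 and C8. The new bonds are C6-C2 and N7-C8, while C6-N4 and C2-C8 each drop to a single bond. The product `CNC(=O)[C@@H]1CCN(C)N1C(=O)C(F)(F)F` holds a five-membered ring.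

Now back to how the forecaster would go on from these structures. The forecaster reasoned that the amide on C8 would make C2 the electrophilic end of the alkene. It mistook C6 for the nucleophilic end of the dipole, which in an azomethine imine is the terminal nitrogen, here N7. The trifluoroacetyl group should pull the negative charge of N7 onto its carbonyl oxygen and damp the nucleophilicity of N7. The forecaster concluded that C6-C2 would run ahead and that N7-C8 would lag behind it. The forecaster argued that the same acyl group would raise the barrier somewhat, and that the alkene would be activated in turn. The forecaster reasoned that the alkene and the dipole would be only partly pyramidalized at the saddle point, and that the transition state would sit midway along the path. The forecaster also guessed a barrier height and a distance for each forming bond.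

Let us now go through the calculation one question at a time, taking the geometry before the energies. The transition state examined here is exo, with the amide carbonyl group on C8 turned s-cis to the C2-C8 double bond. The path runs in one stage, and the saddle point carries a single imaginary frequency of 374i cm-1. In that motion, C6-C2 makes up 91% of the stretching of the two forming bonds in the imaginary mode, and N7-C8 makes up 9% of the stretching of the two forming bonds in the imaginary mode.

What about the distances themselves? Start at the carbon end of the dipole, where the optimised structure has a C6-C2 distance of 2.05 Å at the transition state. The forecast of 2.15 Å for C6-C2 turned out 0.10 Å too long, which counts as a hit. At the other end of the path stands a C6-C2 distance of 1.54 Å at the product end of the path. Turning to the nitrogen end of the dipole, the structure shows an N7-C8 distance of 2.40 Å at the transition state. The forecast of 2.50 Å for N7-C8 turned out 0.10 Å too long, which counts as a hit. Its counterpart in the ring is an N7-C8 distance of 1.48 Å at the product end of the path.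

Distances are only one measure, so let us ask how far the bonds have come. One convention is needed here: by bond order is meant the Wiberg bond order in the IAO basis, by charge the IAO charge, at B3LYP-D3(BJ)/def2-SVP. The forming bonds carry a C6-C2 bond order of 0.44 at the transition state and an N7-C8 bond order of 0.22. The two bonds drawn double in the reactants stand at a C6-N4 bond order of 1.36 and a C2-C8 bond order of 1.51. Measured along the whole path, C6-C2 stands at 44% of its change in bond order, and N7-C8 stands at 22% of its change in bond order. On average the two forming bonds stand at 33% of their change in bond order. The calculation also assigns a synchronicity of 0.67 at the transition state. The blind forecast that the transition state would be central does not hold: the transition state is early.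

Which pair of frontier orbitals lies closer in energy? The gap from the HOMO of partner B to the LUMO of partner A at B3LYP-D3(BJ)/def2-SVP, 4.5 eV, is smaller than the gap from the HOMO of partner A to the LUMO of partner B at B3LYP-D3(BJ)/def2-SVP, 5.7 eV.

Now we can turn to the energies, and they come with a convention of their own: unless something else is named, barriers are counted from the complex of the two partners and given in electronic energy, in the gas phase, at ωB97M-V/def2-TZVP//B3LYP-D3(BJ)/def2-SVP. Bending the two partners into their shapes at the saddle point has a price: the electronic distortion energy of partner A at B3LYP-D3(BJ)/def2-SVP in the gas phase, 15.6 kcal/mol, is larger than that of partner B, 7.5 kcal/mol. Once distorted, the partners meet with an electronic interaction energy of -26.2 kcal/mol between the two distorted partners at the transition state at B3LYP-D3(BJ)/def2-SVP in the gas phase. For the step as a whole, the calculation has a -33.6 kcal/mol reaction energy between the minima at the two ends of the path, in electronic energy at ωB97M-V/def2-TZVP//B3LYP-D3(BJ)/def2-SVP in the gas phase.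

That leaves the height you asked about. The computed climb is a 13.2 kcal/mol barrier above the complex of the two partners, in electronic energy at ωB97M-V/def2-TZVP//B3LYP-D3(BJ)/def2-SVP in the gas phase. The blind forecast of 14.0 kcal/mol for the barrier in electronic energy above the complex of the two partners at ωB97M-V/def2-TZVP//B3LYP-D3(BJ)/def2-SVP in the gas phase turned out 0.8 kcal/mol too high, which counts as a hit.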